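`C[Si:9](C)(C)[CH2:8][C:2](C1CC1)=[O:1]>>C[Si:9](C)(C)[O:1][C:2](C1CC1)=[CH2:8]`

`CO[C:2](=[O:1])[CH2:8][Si:9](C)(C)C>>CO[C:2]([O:1][Si:9](C)(C)C)=[CH2:8]`

Each of the two reactions drawn here, read from left to right, is a 1,3-shift of a silyl group from carbon to oxygen.

What stays the same in the cyclopropyl member and the methoxy member is the reacting chain: a trimethylsilyl group with its silicon Si9 on the methylene carbon C8, then the carbonyl carbon C2, then the carbonyl oxygen O1. In both reactions the Si9-O1 bond forms and the Si9-C8 bond breaks, while C8-C2 rises to a double bond and C2-O1 drops to a single bond. The three methyl groups on Si9 take no part in these changes. The one group that differs stands on C2, the middle atom of the chain, which is bonded to both C8 and O1 and belongs to neither the forming nor the breaking bond. In the cyclopropyl member that group is attached through a ring carbon, and the reactant is a ketone. The cyclopropyl group is a ring of three carbons. In the methoxy member the group is attached through its oxygen, and the reactant is a methyl ester. The product of the cyclopropyl member is a silyl enol ether, and that of the methoxy member is a silyl ketene acetal; each has a terminal methylene at C8.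

A barrier means, for both members, the height above the reactant at its lowest located minimum; the barriers are given in electronic energy, all of them at B3LYP-D3(BJ)/def2-SVP; two barriers that lie 1.0 kcal/mol or less apart count as too close to call; both media use one set of geometries, optimised in the gas phase. In the gas phase the calculation gives 34.1 kcal/mol for the cyclopropyl member and 40.7 kcal/mol for the methoxy member: the two lie 6.6 kcal/mol apart, and the cyclopropyl member has the lower barrier. In a conductor-like polarizable continuum model of acetonitrile one finds a barrier of 35.9 kcal/mol for the cyclopropyl member and of 42.1 kcal/mol for the methoxy member: the two lie 6.2 kcal/mol apart, and the cyclopropyl member has the lower barrier. With the change of medium the cyclopropyl member's barrier moves by +1.8 kcal/mol and the methoxy member's by +1.4 kcal/mol; with its sign, as the methoxy member's barrier less the cyclopropyl member's, the gap reads +6.6 kcal/mol and then +6.2 kcal/mol: a move of 0.4 kcal/mol. Over 196 counted pairs, made of 185 reactions of this class, 0.8 kcal/mol is the median size of a barrier's move and 0.5 kcal/mol that of a gap's; eight of ten gaps move by 0.9 kcal/mol or less; 127 of the pairs have a gap that is called in the gas phase: in the conductor-like model of acetonitrile the order is kept in 114 of these, turned round in none and too close to call in 13; the count takes in this pair too. With a further pair of the class in view, take the gap in the gas phase as the estimate of the gap in the conductor-like model of acetonitrile, usually to within 0.9 kcal/mol; a barrier by itself moves by 0.8 kcal/mol in the median, more than a gap (0.5 kcal/mol) but less than twice as far; none of these numbers says how accurate the continuum model is. For this pair the gap's move is 0.4 kcal/mol: within the 0.9 kcal/mol that covers eight cases of ten; and the order stands: the lower barrier is the cyclopropyl member's in the gas phase and in the conductor-like model of acetonitrile.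

How often such an estimate holds was counted on some computed cases of the class; for further cases it may hold less often.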